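The bonds to be made and broken are read from `CO[C:6]1=[CH:7][CH:4]=[CH:2]C1.CC(=O)OC[CH:5]=[O:9]>>CO[C@:6]12C[C@H:2]([CH:4]=[CH:7]1)[C@H:5](COC(C)=O)[O:9]2`. Two bonds form: C2-C5 joins a ring carbon of the diene to the aldehyde carbon, and C6-O9 joins the ring carbon bearing the methoxy group to the aldehyde oxygen. C5-O9 drops to a single bond. C2-C4 drops to a single bond, C7-C6 drops to a single bond, and C4-C7 rises to a double bond. The five-membered carbon ring survives, now spanned by a bridge of C5 and O9, with the acetoxymethyl group on C5. As drawn, from left to right, this step is a hetero-Diels-Alder reaction of a diene with a heterodienophile.

The transition state has an endo shape, and its reacting atoms form a ring of six atoms. How high is the barrier at the saddle point? From which starting point is it counted, how far does the figure move between levels of theory, and what does a continuum solvent do to it?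

The level is ωB97M-V/def2-TZVP//B3LYP-D3(BJ)/def2-SVP in the gas phase, the energies are given in electronic energy and a barrier is counted from the separated molecules, unless something else is named. The climb to the saddle point comes to an 11.1 kcal/mol barrier at ωB97M-V/def2-TZVP//B3LYP-D3(BJ)/def2-SVP in the gas phase, in electronic energy, above the separated molecules. The two partners also form a complex, a minimum at the reactant end of the path, and that minimum is a starting point of its own. From it, the calculation arrives at a 16.3 kcal/mol barrier at ωB97M-V/def2-TZVP//B3LYP-D3(BJ)/def2-SVP in the gas phase, in electronic energy, above the complex of the two partners. The distance between the two zeros can also be stated on the method that produced the geometries. Counted from the complex of the two partners the barrier in electronic energy at B3LYP-D3(BJ)/def2-SVP in the gas phase is 7.4 kcal/mol higher than counted from the separated molecules. The depth of the complex is no sharp number here: in a double-zeta basis close partners borrow each other's basis functions, and that lowers both the complex and the transition state by a few kcal/mol against the separated molecules.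

The structures stay fixed in the next comparison, and only the energy evaluation changes. One set of structures, the saddle point and the minima on both sides as optimised at B3LYP-D3(BJ)/def2-SVP, gives a barrier in electronic energy above the separated molecules in the gas phase of 7.1 kcal/mol at B3LYP-D3(BJ)/def2-SVP, 6.0 kcal/mol at B3LYP-D3(BJ)/6-31G(d), 7.5 kcal/mol at PBE0-D3(BJ)/def2-TZVP and 11.1 kcal/mol at ωB97M-V/def2-TZVP. One pair can be put side by side directly: from B3LYP-D3(BJ)/def2-SVP to PBE0-D3(BJ)/def2-TZVP//B3LYP-D3(BJ)/def2-SVP the barrier, counted from the separated molecules, moves by 0.4 kcal/mol: the two values count as about the same; both barriers are in electronic energy in the gas phase.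

The surroundings enter last, in four treatments. With the first, the barrier, counted from the separated molecules, rises by 1.5 kcal/mol on the way from the gas phase into a conductor-like polarizable continuum model of acetonitrile, at B3LYP-D3(BJ)/def2-SVP, in electronic energy. With the second, the barrier, counted from the separated molecules, rises by 2.8 kcal/mol on the way from the gas phase into the SMD (solvation model based on density) continuum model of acetonitrile, at B3LYP-D3(BJ)/def2-SVP, in electronic energy. With the third, the barrier, counted from the separated molecules, moves by 0.8 kcal/mol on the way from the gas phase into a conductor-like polarizable continuum model of toluene, at B3LYP-D3(BJ)/def2-SVP, in electronic energy: the two values count as about the same. With the fourth, the barrier, counted from the separated molecules, rises by 2.1 kcal/mol on the way from the gas phase into the SMD (solvation model based on density) continuum model of toluene, at B3LYP-D3(BJ)/def2-SVP, in electronic energy.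

What remains is where the step leads, the bridged product `CO[C@@]12C=C[C@@H](C1)[C@H](COC(C)=O)O2`. The step shows a -10.4 kcal/mol reaction energy at ωB97M-V/def2-TZVP//B3LYP-D3(BJ)/def2-SVP in the gas phase, in electronic energy, between the minima at the two ends of the path. The calculation also gives a -5.5 kcal/mol reaction energy at B3LYP-D3(BJ)/def2-SVP in the gas phase, in electronic energy, between the minima at the two ends of the path.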